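For the step `C=[C:6](C)/[N:2]=[N:7]\[CH:8]=O>>C=[C:6](C)[CH:8]=O.[N:7]#[N:2]`, how high is the barrier, how long are the changing bonds at the transition state, and what kind of transition state is it?

On seeing the structures, the forecaster thought that the cis arrangement of the azo unit would hold C6 and C8 close, so the geometric demand should be modest. In the drawing, N2 is bonded to C6, an alkenyl carbon that also bears a methyl group and a methylene end, and N7 is bonded to the formyl carbon C8. Going to the products `C=[C:6](C)[CH:8]=O` and `[N:7]#[N:2]`, C6-C8 forms, and C6-N2 and C8-N7 break. The new bond closes the chain of C6, N2, N7 and C8 into a ring of four atoms at the transition state.

The forecaster judged the bond from the acyl carbon C8 to N7 to be the weaker of the two carbon-nitrogen bonds. The carbonyl oxygen should help as that bond loosens. The forecaster reasoned that the conjugated enal on the product side and the formation of dinitrogen would give the step a very strong pull. The forecaster concluded that such a step should have an early transition state. The forecaster pictured C6-C8 as still long at that point, and it expected the breaking bonds to be only moderately stretched. The forecaster assumed that the azo fragment would be predisposed to become a triple bond, and it expected this to keep the cost of the electronic reorganization in check. The forecaster inferred from these points a definite value for the barrier and definite lengths for C6-C8 and C8-N7.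

The calculation comes next, taken in the order of the question. For all that follows, the level is M06-2X/def2-TZVP//B3LYP-D3(BJ)/def2-SVP in the gas phase and the energies are given in electronic energy, unless something else is named; a barrier is counted from the minimum at the reactant end of the path. For the step as a whole the calculation gives a reaction energy of -62.7 kcal/mol in electronic energy between the minima at the two ends of the path at M06-2X/def2-TZVP//B3LYP-D3(BJ)/def2-SVP in the gas phase. The climb to the saddle point is the first thing asked. Keeping the structures of the saddle point and of the minima on both sides as B3LYP-D3(BJ)/def2-SVP gave them, the barrier in electronic energy above the minimum at the reactant end of the path in the gas phase is 52.2 kcal/mol at B3LYP-D3(BJ)/def2-SVP, 52.8 kcal/mol at ωB97M-V/def2-TZVP and 52.8 kcal/mol at M06-2X/def2-TZVP. The blind forecast of 30.0 kcal/mol for the barrier in electronic energy above the minimum at the reactant end of the path at M06-2X/def2-TZVP//B3LYP-D3(BJ)/def2-SVP in the gas phase was 22.8 kcal/mol too low.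

The geometry of the saddle point is the second thing asked, and the forming bond is the place to begin. The optimised structure has a C6-C8 distance of 2.07 Å at the transition state. The forecast of 2.20 Å for C6-C8 was 0.13 Å too long, which counts as a hit. The new bond then settles at a C6-C8 distance of 1.49 Å at the product end of the path. Of the breaking bonds, C8-N7 starts from a C8-N7 distance of 1.43 Å at the reactant end of the path and stands at a C8-N7 distance of 1.69 Å at the transition state. The forecast of 1.80 Å for C8-N7 was 0.11 Å too long, which counts as a hit. The other breaking bond, C6-N2, goes from a C6-N2 distance of 1.43 Å at the reactant end of the path to a C6-N2 distance of 1.97 Å at the transition state. C8-N7 at the transition state, 1.69 Å, is shorter than C6-N2, 1.97 Å.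

The third thing asked is the kind of transition state, and lengths alone leave that open. From here on, by bond order is meant the Wiberg bond order in the IAO basis, by charge the IAO charge, at B3LYP-D3(BJ)/def2-SVP. The saddle point carries a C6-C8 bond order of 0.38 at the transition state, a C6-N2 bond order of 0.45 and a C8-N7 bond order of 0.59. The two nitrogens stand at an N2-N7 bond order of 2.28. Between the two breaking bonds, the bond order of C8-N7 at the transition state, 0.59, is larger than that of C6-N2, 0.45. The motion across the saddle point carries a single imaginary frequency of 972i cm-1. Within that motion, C6-C8 makes up 42% of the stretching of the three forming and breaking bonds in the imaginary mode. For the two breaking bonds, C8-N7 makes up 42% of the stretching of the three forming and breaking bonds in the imaginary mode and C6-N2 makes up 16% of the stretching of the three forming and breaking bonds in the imaginary mode. Measured against the whole change of each bond, C6-C8 stands at 36% of its change in bond order at the transition state. For the breaking bonds, C6-N2 stands at 58% of its change in bond order and C8-N7 stands at 44% of its change in bond order. C6-N2 is further along than C6-C8 at the transition state. The three bonds show a synchronicity of 0.87 at the transition state. As for the course of the step, along the path the bonds change in one stage. On average the three forming and breaking bonds stand at 46% of their change in bond order at the transition state. The blind forecast that the transition state would be early does not hold: this is a central transition state.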